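How high is the barrier of this step, and which of its several numbers do I quote?

Start with the drawing, `C[C@@H]1C[C@:5]2(N(C)C)[N:2]=[N:8][C@H:6]1[N:9]=[N:4]2>>C[C@@H]1C[C:5](N(C)C)=[N:2][N:8]=[CH:6]1.[N:9]#[N:4]`. C5 carries the dimethylamino group and is joined to the ring methylene. C6 carries one hydrogen and stands next to the carbon with the methyl group. Two nitrogen bridges link C5 and C6, one through N2 and N8, the other through N4 and N9. In the step, C5-N4 breaks and N9-C6 breaks, and N4 and N9 leave as dinitrogen. C5-N2 rises to a double bond and C6-N8 rises to a double bond, while N8-N2 drops to a single bond. The organic product, `C[C@H]1C=NN=C(N(C)C)C1`, holds a six-membered ring.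

The step drawn here, read from left to right, is a retro-Diels-Alder loss of dinitrogen from the bridged adduct of an azine and an alkene or allene.

Before any calculation, what might one say from these structures? The forecaster reasoned that the two breaking bonds were weak and that the saddle point would come early. Dinitrogen and conjugation on the product side should help as well. The forecaster reasoned that the dimethylamino group on C5 would ease the climb somewhat. The forecaster expected a low barrier. It reasoned that the dinitrogen triple bond and the conjugated product would more than repay the two broken single bonds, so the reaction energy should be strongly negative.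

To put numbers on all this, energies are given in electronic energy at ωB97M-V/def2-TZVP//B3LYP-D3(BJ)/def2-SVP in the gas phase and a barrier is counted from the reactant at its lowest located minimum, unless something else is named. The bare climb comes out as a barrier of 9.0 kcal/mol above the reactant at its lowest located minimum, in electronic energy at ωB97M-V/def2-TZVP//B3LYP-D3(BJ)/def2-SVP in the gas phase. The blind forecast of 13.0 kcal/mol for the barrier in electronic energy above the reactant at its lowest located minimum at ωB97M-V/def2-TZVP//B3LYP-D3(BJ)/def2-SVP in the gas phase proved 4.0 kcal/mol too high.

Now for your second question: what happens to this one saddle point as the kind of energy changes? Zero-point energy is the energy of vibration that every molecule keeps even in its lowest state. With that term included, the calculation arrives at a barrier of 7.6 kcal/mol above the reactant at its lowest located minimum, in electronic energy with zero-point energy at ωB97M-V/def2-TZVP//B3LYP-D3(BJ)/def2-SVP in the gas phase. The next step along the line brings a barrier of 7.8 kcal/mol above the reactant at its lowest located minimum, in enthalpy at ωB97M-V/def2-TZVP//B3LYP-D3(BJ)/def2-SVP in the gas phase. Free energy comes after that, with a barrier of 7.2 kcal/mol above the reactant at its lowest located minimum, in free energy (harmonic, 1 atm) at ωB97M-V/def2-TZVP//B3LYP-D3(BJ)/def2-SVP in the gas phase. A separate treatment of the soft vibrations yields a barrier of 7.3 kcal/mol above the reactant at its lowest located minimum, in free energy (low modes after Grimme, 1 atm) at ωB97M-V/def2-TZVP//B3LYP-D3(BJ)/def2-SVP in the gas phase. Moving the standard state brings a barrier of 7.2 kcal/mol above the reactant at its lowest located minimum, in free energy (harmonic, 1 M) at ωB97M-V/def2-TZVP//B3LYP-D3(BJ)/def2-SVP in the gas phase. With both changes in place, the saddle point stands at a barrier of 7.3 kcal/mol above the reactant at its lowest located minimum, in free energy (low modes after Grimme, 1 M) at ωB97M-V/def2-TZVP//B3LYP-D3(BJ)/def2-SVP in the gas phase.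

And where does the step lead? The path ends with a reaction energy of -45.0 kcal/mol between the minima at the two ends of the path, in electronic energy at ωB97M-V/def2-TZVP//B3LYP-D3(BJ)/def2-SVP in the gas phase. The same two minima show a reaction energy of -45.5 kcal/mol between the minima at the two ends of the path, in electronic energy at B3LYP-D3(BJ)/def2-SVP in the gas phase. Next comes a reaction energy of -42.9 kcal/mol between the separate, relaxed molecules of the two sides, in electronic energy at ωB97M-V/def2-TZVP//B3LYP-D3(BJ)/def2-SVP in the gas phase. The blind forecast of -44.0 kcal/mol for the reaction energy in electronic energy between the separate, relaxed molecules of the two sides at ωB97M-V/def2-TZVP//B3LYP-D3(BJ)/def2-SVP in the gas phase proved 1.1 kcal/mol too low, which counts as a hit.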